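The drawing already shows what sits at the reacting atoms: an aryl ring at one end of the azide chain, and a methyl group and a bromine on the two alkyne carbons: `COc1cccc([N:8]=[N+:1]=[N-:4])c1.C[C:6]#[C:5]Br>>COc1cccc(-[n:8]2[n:1][n:4][c:5](Br)[c:6]2C)c1`. The step drawn here, read from left to right, is a 1,3-dipolar cycloaddition of an azide to an alkyne.

The first molecule on the left is a benzene ring with two groups on it, a methoxy group and the azide chain, placed meta to each other. The chain is three nitrogens in a row. N8 is bonded to a ring carbon, N1 stands in the middle with a formal positive charge, and N4 is the open end with a formal negative charge. Both links of the chain are drawn as double bonds. The second molecule is a small alkyne with C5 and C6 joined by a triple bond. C6 carries the methyl group and C5 carries the bromine, and neither of the two has a hydrogen. On the right stands one molecule, a triazole, whose five-membered ring runs through N8, N1, N4, C5 and C6 in that order. Two bonds are new: N8-C6 joins the nitrogen bearing the aryl ring to the carbon bearing the methyl group, and N4-C5 joins the open end of the chain to the carbon bearing the bromine. No bond is drawn as broken, and every atom of both molecules reappears in the product. Gone from the drawing are the triple bond of the alkyne and the formal charges on N1 and N4. Of the five ring atoms, N1 and N4 carry no group.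

One set of geometries, optimised at B3LYP-D3(BJ)/def2-SVP, serves both levels; by reaction energy is meant the difference between the separate, relaxed molecules of the two sides; the energies are electronic, in the gas phase. For this step the calculation gives a reaction energy of -72.9 kcal/mol at B3LYP-D3(BJ)/def2-SVP and of -66.4 kcal/mol at B3LYP-D3(BJ)/def2-TZVP; that is a shift of +6.5 kcal/mol. Among the 427 steps counted for this class, the shift has a median of +8.2 kcal/mol, eight of ten from +7.1 kcal/mol to +9.3 kcal/mol; this step, one of those counted, lies under that span. As to a further step of the class, the reaction energy at B3LYP-D3(BJ)/def2-TZVP is estimated as the one at B3LYP-D3(BJ)/def2-SVP plus 8.2 kcal/mol, give or take 1.1 kcal/mol, as far as that span reaches from the median; such a margin covers the move from one level to the other and says nothing of the error left at the second. Worked on this step, -72.9 kcal/mol plus 8.2 kcal/mol makes -64.7 kcal/mol, where B3LYP-D3(BJ)/def2-TZVP gives -66.4 kcal/mol; the difference, 1.7 kcal/mol, is outside the margin.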